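`Brc1ccc(/[CH:7]=[CH:4]/[CH2:6][B:9]2OCCO2)cc1`

What happens to the barrier of this boron shift when the 4-bromophenyl group on C7 is replaced by a trimethylsilyl group?

Let us start with the two reactions as drawn, where the groups can be read off directly: `Brc1ccc(/[CH:7]=[CH:4]/[CH2:6][B:9]2OCCO2)cc1>>Brc1ccc([C@H:7]([CH:4]=[CH2:6])[B:9]2OCCO2)cc1` and `C[Si](C)(C)/[CH:7]=[CH:4]/[CH2:6][B:9]1OCCO1>>C[Si](C)(C)[C@@H:7]([CH:4]=[CH2:6])[B:9]1OCCO1`. In both reactants, the boron atom B9 sits on the methylene carbon C6. C6 is joined to C4, and C4 is double-bonded to C7. C7 carries the 4-bromophenyl group in one member and the trimethylsilyl group in the other. The varied group therefore stands directly on an atom that gains a bond. Across the step, B9-C7 forms, B9-C6 breaks, C6-C4 rises to a double bond and C4-C7 drops to a single bond.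

Before any energy comes in, consider how a forecaster reasoned from these structures alone. The forecaster reasoned that the aryl ring would be conjugated with the C4-C7 double bond and would stabilise the reactant. It reasoned that this conjugation would be lost on the way to the product. The forecaster expected the transition state to pay part of that price already. The forecaster judged that the silyl reactant would not be specially stabilised. It reasoned that silicon should stabilise the polarised carbon-boron bonding developing at C7. The forecaster expected the trimethylsilyl member to have the lower barrier, and it guessed a definite gap between the two.

Barriers are counted from the reactant at its lowest located minimum; unless something else is named they are given in electronic energy, in the gas phase, at ωB97M-V/def2-TZVP//B3LYP-D3(BJ)/def2-SVP. The blind forecast that the trimethylsilyl member would have the lower barrier holds: the barrier in electronic energy above the reactant at its lowest located minimum at ωB97M-V/def2-TZVP//B3LYP-D3(BJ)/def2-SVP in the gas phase for the 4-bromophenyl member, 40.5 kcal/mol, is higher than that for the trimethylsilyl member, 37.6 kcal/mol. As for the size of the gap, the blind forecast of 3.0 kcal/mol for the gap by which the trimethylsilyl member would lie below the other, both barriers taken in electronic energy above the reactant at its lowest located minimum at ωB97M-V/def2-TZVP//B3LYP-D3(BJ)/def2-SVP in the gas phase, came out 0.1 kcal/mol too large, which counts as a hit. Stated from one member to the other, the barrier in electronic energy above the reactant at its lowest located minimum at ωB97M-V/def2-TZVP//B3LYP-D3(BJ)/def2-SVP in the gas phase of the trimethylsilyl member lies 2.9 kcal/mol below that of the 4-bromophenyl member.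

Turning to the transition states, by bond order is meant the Wiberg bond order in the IAO basis, at B3LYP-D3(BJ)/def2-SVP. The varied group stands on C7. The bond to ask about next is therefore the one arriving at that carbon, B9-C7. The two members are about the same in the mean share of their change in bond order that the two forming and breaking bonds have made, the share of its change in bond order that B9-C7 has made and the synchronicity, all at the transition state. At the other end of the allyl unit sits the breaking bond, where B9-C6 has made 55% of its change in bond order at the transition state of the 4-bromophenyl member, and B9-C6 has made 50% of its change in bond order at the transition state of the trimethylsilyl member. Within the silyl member, B9-C6 and B9-C7 are about equally far along at the transition state of the trimethylsilyl member. As for the position along the path, the transition state is central in both members.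

Now look at where the step ends: the reaction energy in electronic energy between the separate, relaxed molecules of the two sides at ωB97M-V/def2-TZVP//B3LYP-D3(BJ)/def2-SVP in the gas phase for the 4-bromophenyl member, 4.5 kcal/mol, is higher than that for the trimethylsilyl member, -3.2 kcal/mol. Alongside the barriers we began with stands a second pair: the barrier in electronic energy above the reactant at its lowest located minimum at B3LYP-D3(BJ)/def2-SVP in the gas phase for the trimethylsilyl member, 38.5 kcal/mol, is lower than that for the 4-bromophenyl member, 42.0 kcal/mol.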